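`C[C@@:5]1([C:3]#[CH:7])C[NH:8]1`

The bonds that change lie in a ring of four atoms, N8, C5, C3 and C7. In the reactant `C[C@@:5]1([C:3]#[CH:7])C[NH:8]1` the nitrogen N8 belongs to a three-membered ring that it shares with C5 and an unlabelled methylene carbon. C5 also carries a methyl group and the ethynyl group, whose inner carbon is C3 and whose terminal carbon, the one bearing hydrogen, is C7. In the product `C[C:5]1=[C:3]=[CH:7][NH:8]C1` the nitrogen is bonded to C7 and is detached from C5, while it keeps its methylene neighbour and its own hydrogen. The result is a five-membered ring that contains N8, the methylene carbon, C5, C3 and C7.

Reading the two drawings side by side gives the list of changes. N8-C7 forms. C5-N8 breaks. The triple bond C3-C7 drops to a double bond, and the single bond C5-C3 rises to a double bond, so that C3 ends up as the middle carbon of two cumulated double bonds inside the new ring. The nitrogen thus migrates from one end of the three-carbon chain to the other.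

Three questions remain open after this reading. How high is the barrier for the migration? Where on the path does the transition state lie? Does the nitrogen leave C5 and reach C7 in one motion, or does one of these two bonds change ahead of the other?

Two conventions are needed to follow the path. For the energies, the level is B3LYP-D3(BJ)/def2-SVP in the gas phase and the energies are given in electronic energy, unless something else is named; a barrier is counted from the minimum at the reactant end of the path. For the bonding, by bond order is meant the Wiberg bond order in the IAO basis, by charge the IAO charge.

The path is followed from the reactant end, and the quantities to watch are the two distances from the nitrogen, one to the carbon it leaves and one to the carbon it approaches, with their bond orders. On the way up to the saddle point, 24% into the stretch of the path in which the bonds change, the electronic energy at B3LYP-D3(BJ)/def2-SVP in the gas phase stands at 74.7 kcal/mol above the minimum at the reactant end of the path; N8-C7 is 2.32 Å long (bond order 0.16), C5-N8 is 1.89 Å long (0.51).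

The position of the saddle point comes next: the transition state lies at 35% of the stretch of the path in which the bonds change. The climb to it is a barrier in electronic energy above the minimum at the reactant end of the path at B3LYP-D3(BJ)/def2-SVP in the gas phase that comes to 76.4 kcal/mol. A single-point energy on the same geometries yields a barrier in electronic energy above the minimum at the reactant end of the path at ωB97M-V/def2-TZVP//B3LYP-D3(BJ)/def2-SVP in the gas phase that comes to 77.4 kcal/mol.

Beyond the saddle point the same two distances are the thing to look at again, now on the product side of the summit. There, 49% into the stretch of the path in which the bonds change, the electronic energy at B3LYP-D3(BJ)/def2-SVP in the gas phase stands at 72.7 kcal/mol above the minimum at the reactant end of the path; N8-C7 is 2.01 Å long (bond order 0.56), C5-N8 is 2.08 Å long (0.15).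

The remaining question concerns the sequence of the two events at nitrogen. For each bond the calculation locates the place on the path where its change is at the midpoint. For the old bond, C5-N8 reaches half of its change at 22% of the stretch of the path in which the bonds change. For the new bond, N8-C7 reaches half of its change at 58% of that stretch. As for the sequence, along the path C5-N8 changes before N8-C7.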